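What path does the reaction `C/[N:4]=[N+:7](\C)[N-:2]C1CC1.C1C[CH:8]=[CH:1]O1>>C[N:4]1[N:7](C)[N:2](C2CC2)[C@@H:1]2OCC[C@H:8]12` follow from the reactant end to the product end, and how high is its barrier?

Two new bonds have to be made, N4-C8 and N2-C1. As drawn, N4-N7 drops to a single bond and C8-C1 drops to a single bond. As drawn, from left to right, this step is a 1,3-dipolar cycloaddition of an azimine to an alkene.

The azimine `C/[N:4]=[N+:7](\C)[N-:2]C1CC1` carries a methyl group on N4, a methyl group on N7 and a cyclopropyl ring on N2. N7 bears the formal positive charge and N2 the formal negative charge. N4 and N2 are the two end atoms of the azimine, with N7 between them. The alkene is `C1C[CH:8]=[CH:1]O1`. Its ring holds five atoms, one of them oxygen. C1 is the alkene carbon bonded to that oxygen, and C8 is the other alkene carbon. The product `C[N:4]1[N:7](C)[N:2](C2CC2)[C@@H:1]2OCC[C@H:8]12` keeps that ring and adds a second ring, closed through N4, N7, N2, C1 and C8. In it N2 is bonded to C1 and N4 is bonded to C8. In the calculation, the reacting atoms form a ring of five atoms at the transition state, and its shape is exo.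

Energies and bond orders enter from here on. The level is B3LYP-D3(BJ)/def2-SVP in the gas phase and the energies are given in electronic energy, unless something else is named; a barrier is counted from the complex of the two partners. Charges are IAO charges and bond orders are Wiberg bond orders in the IAO basis. Along the path the bonds change in one stage.

Where on the path does the transition state lie? The transition state comes at 47% of the stretch of the path in which the bonds change. Look at N4-C8 and N2-C1 there: at 47% of the stretch of the path in which the bonds change the electronic energy at B3LYP-D3(BJ)/def2-SVP in the gas phase is 13.8 kcal/mol above the complex of the two partners, with N4-C8 at 2.17 Å (bond order 0.35), N2-C1 at 2.14 Å (0.33). Judged by how far the bond changes have come, the transition state is early.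

How high is the barrier? The step has to pass a 13.8 kcal/mol barrier in electronic energy above the complex of the two partners at B3LYP-D3(BJ)/def2-SVP in the gas phase. Beside it stands a 17.5 kcal/mol barrier in electronic energy above the complex of the two partners at ωB97M-V/def2-TZVP//B3LYP-D3(BJ)/def2-SVP in the gas phase.

Do N4-C8 and N2-C1 change together or one after the other? Along the path N4-C8 and N2-C1 change together. How far has each of the two come at the transition state? At the transition state, N4-C8 and N2-C1 are about equally far along. Taken bond by bond, N4-C8 reaches half of its change at 57% of the stretch of the path in which the bonds change, and N2-C1 reaches half of its change at 59% of that stretch.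

N4-C8 and N2-C1 are again the bonds to look at: at 98% of the stretch of the path in which the bonds change the electronic energy at B3LYP-D3(BJ)/def2-SVP in the gas phase is 22.0 kcal/mol below the complex of the two partners, with N4-C8 at 1.57 Å (bond order 0.93), N2-C1 at 1.58 Å (0.90). The point at 98% of that stretch is not the path's end: its energy stands 10.5 kcal/mol above the minimum at the product end of the path. The calculation gives a -32.5 kcal/mol reaction energy in electronic energy between the minima at the two ends of the path at B3LYP-D3(BJ)/def2-SVP in the gas phase.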